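When `N#CCN=[N+]=[N-]` meets `C=C(C)OC(C)(C)C`, which end of the azide bonds to which end of the double bond? Look at the labelled partners, `N#CC[N:1]=[N+:9]=[N-:5]` and `CC(C)(C)O[C:3](C)=[CH2:7]`. In the azide, N1 carries the cyanomethyl group, N9 stands in the middle, and N5 is the terminal nitrogen. In the alkene, C3 carries a methyl group and the oxygen of the tert-butoxy group, and C7 is the bare methylene end. That leaves two pairings, and each pairing forms two bonds.

Here is one of them: `N#CC[N:1]=[N+:9]=[N-:5].CC(C)(C)O[C:3](C)=[CH2:7]>>CC(C)(C)O[C@@:3]1(C)[N:1](CC#N)[N:9]=[N:5][CH2:7]1`. N1-C3 forms and N5-C7 forms, and you can call this the substituted carbon at substituted nitrogen path. Here is the other: `N#CC[N:1]=[N+:9]=[N-:5].CC(C)(C)O[C:3](C)=[CH2:7]>>CC(C)(C)O[C@@:3]1(C)[N:5]=[N:9][N:1](CC#N)[CH2:7]1`. Now N1-C7 forms and N5-C3 forms, and this is the substituted carbon at terminal nitrogen path.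

What do you get from each? The products are `CC(C)(C)O[C@:3]1(C)[CH2:7][N:5]=[N:9][N:1]1CC#N` and `CC(C)(C)O[C@:3]1(C)[CH2:7][N:1](CC#N)[N:9]=[N:5]1`. Each product ring, as drawn, has five atoms: C3, C7 and the three nitrogens. On both paths C3-C7 drops to a single bond and N1-N9 drops to a single bond. In both products the ring double bond lies between N5 and N9, and the cyanomethyl group stays on N1. C3 ends up bonded to oxygen, a methyl carbon, C7 and a nitrogen. So what differs? In one product N1 is bonded to C3, and in the other N1 is bonded to C7.

One convention for what comes next: bond orders are Wiberg bond orders in the IAO basis and charges are IAO charges, at B3LYP-D3(BJ)/def2-SVP. Now, what is open? How far has each transition state come? Do the two new bonds keep pace with each other? How high is the barrier on each path? And which atoms carry different charges at the two transition states?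

Start with what the two transition states share. The transition state is early in both paths, and the two paths are about the same in the mean share of their change in bond order that the two forming bonds have made and the charge on N5, all at the transition state.

Where do they part? Take the balance between the two new bonds. The synchronicity at the transition state of the substituted carbon at substituted nitrogen path, 0.59, is smaller than that at the transition state of the substituted carbon at terminal nitrogen path, 1.00. On the substituted carbon at substituted nitrogen path you can name the bond in front: N5-C7 is further along than N1-C3 at the transition state of the substituted carbon at substituted nitrogen path.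

Now the heights. The setting, unless another is named: electronic energy, ωB97M-V/def2-TZVP//B3LYP-D3(BJ)/def2-SVP, the gas phase, with a barrier measured from the separated molecules. On that footing, going from the substituted carbon at terminal nitrogen path to the substituted carbon at substituted nitrogen path lowers the barrier in electronic energy above the separated molecules at ωB97M-V/def2-TZVP//B3LYP-D3(BJ)/def2-SVP in the gas phase by 7.5 kcal/mol, from 24.2 kcal/mol to 16.7 kcal/mol. The substituted carbon at substituted nitrogen path is favoured over the substituted carbon at terminal nitrogen path, of the paths computed.

And the geometry's own level? The barrier in electronic energy above the separated molecules at B3LYP-D3(BJ)/def2-SVP in the gas phase on the substituted carbon at substituted nitrogen path, 8.6 kcal/mol, is lower than that on the substituted carbon at terminal nitrogen path, 16.6 kcal/mol.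

What about the two products, then? The reaction energy in electronic energy between the separate, relaxed molecules of the two sides at ωB97M-V/def2-TZVP//B3LYP-D3(BJ)/def2-SVP in the gas phase on the substituted carbon at terminal nitrogen path, -32.0 kcal/mol, and that on the substituted carbon at substituted nitrogen path, -31.1 kcal/mol, are about the same.

Now go back to the transition states and look at the two carbons of the old double bond. One optimised structure carries a charge of 0.29 e on C3 at the transition state of the substituted carbon at substituted nitrogen path and a charge of -0.34 e on C7. The other carries a charge of 0.22 e on C3 at the transition state of the substituted carbon at terminal nitrogen path and a charge of -0.29 e on C7.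

And N1, the nitrogen with the cyanomethyl group? The charge on N1 at the transition state of the substituted carbon at substituted nitrogen path, -0.30 e, is more negative than that at the transition state of the substituted carbon at terminal nitrogen path, -0.22 e.

Does the charge on N1 at the transition state go along with the barrier?

In this pair the lower barrier in electronic energy above the separated molecules at ωB97M-V/def2-TZVP//B3LYP-D3(BJ)/def2-SVP in the gas phase goes with the more negative charge on N1 at the transition state.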